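Start with what is drawn. In `C[O:3][C:8](=O)/[CH:9]=[N:5]/O` the carbon C8 is an ester carbon: it bears a carbonyl oxygen, the methoxy oxygen O3 and the neighbouring carbon C9. C9 carries one hydrogen and is doubly bonded to the nitrogen N5, which bears a hydroxyl group. The chain therefore runs from O3 through C8 and C9 to N5.

What must change to reach `C[O:3][CH:9]1[N:5](O)[C:8]1=O`? The product holds a three-membered ring made of C8, C9 and N5, with the carbonyl group still on C8 and the hydroxyl group still on N5. The methoxy group now stands on C9. Accordingly C8-N5 forms, C9-O3 forms and C8-O3 breaks, while C9-N5 drops to a single bond. The reacting atoms O3, C8, C9 and N5 make up a ring of four atoms at the transition state.

Which motion would one expect to open the step? The forecaster reasoned that the lone pair on N5 should attack C8 as the most accessible motion. It reasoned that the methoxy group could leave C8 only once that carbon was turning tetrahedral, and that C9 would then become able to take up O3. The forecaster pictured ring closure and then methoxy migration, so the path should show two stages around one transition state. The forecaster thought the product poorer in conjugation and costly to make, so the transition state should sit toward the product side. It argued that an unassisted shift of this kind should demand a lot of energy, and it guessed a value for the barrier.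

Before any number, the conventions: the level is B3LYP-D3(BJ)/def2-SVP in the gas phase and the energies are given in electronic energy, unless something else is named; a barrier is counted from the minimum at the reactant end of the path. For the bonds, the bond orders are of Wiberg's kind, in the IAO basis and the charges are IAO charges.

Where do the atoms stand at the start of the stretch? The thing to look at is the methoxy oxygen between its old partner C8 and its new partner C9, and the gap from N5 to C8: at 2% of the stretch of the path in which the bonds change the electronic energy at B3LYP-D3(BJ)/def2-SVP in the gas phase is 28.5 kcal/mol above the minimum at the reactant end of the path, with C8-N5 at 2.38 Å (bond order 0.01), C9-O3 at 2.20 Å (0.05), C8-O3 at 1.50 Å (0.89).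

How high is the top of the path? The calculation finds a barrier in electronic energy above the minimum at the reactant end of the path at B3LYP-D3(BJ)/def2-SVP in the gas phase that comes to 81.6 kcal/mol. Single points on the same geometries yield a barrier in electronic energy above the minimum at the reactant end of the path at ωB97M-V/def2-TZVP//B3LYP-D3(BJ)/def2-SVP in the gas phase that comes to 81.3 kcal/mol. On the height itself, the blind forecast of 55.0 kcal/mol for the barrier in electronic energy above the minimum at the reactant end of the path at B3LYP-D3(BJ)/def2-SVP in the gas phase lies 26.6 kcal/mol under the calculated value.

Where along the bond changes does that top lie? The transition state comes at 44% of the stretch of the path in which the bonds change. The blind forecast that the transition state would be late does not hold: judged by how far the bond changes have come, the transition state is central.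

What does the ring closure look like beyond the top? Here the distance from N5 to C8 is the one to watch, next to the methoxy oxygen's two contacts: at 74% of the stretch of the path in which the bonds change the electronic energy at B3LYP-D3(BJ)/def2-SVP in the gas phase is 68.6 kcal/mol above the minimum at the reactant end of the path, with C8-N5 at 1.87 Å (bond order 0.55), C9-O3 at 1.39 Å (0.93), C8-O3 at 2.49 Å (0.08).

In what sequence do the three bonds change? For the departing methoxy oxygen, along the path C9-O3 lags behind C8-O3, and along the path C8-N5 lags behind C8-O3. Now the two new bonds. The blind forecast that C8-N5 would change before C9-O3 along the path does not hold: along the path C9-O3 changes before C8-N5.

Does the path break into separate parts? As to its shape, the forecast that the path would run in two stages does not hold: the path has a single stage.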